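`C/[CH:8]=[CH:5]/[CH:7]=[CH2:9].C[C:4]#[C:2]C#N>>C[C@@H:8]1[CH:5]=[CH:7][CH2:9][C:2](C#N)=[C:4]1C`

`CS(=O)(=O)/[CH:8]=[CH:5]/[CH:7]=[CH2:9].C[C:4]#[C:2]C#N>>CS(=O)(=O)[C@H:8]1[CH:5]=[CH:7][CH2:9][C:2](C#N)=[C:4]1C`

The two reactions drawn here belong to one class: read from left to right, each is a Diels-Alder reaction with an alkyne as the dienophile.

Both reactions use the same alkyne, in which C4 carries a methyl group and C2 a cyano group. In both, this alkyne meets a four-carbon diene chain running C8, C5, C7, C9, with C9 as an unsubstituted methylene end. Two bonds form in each reaction: C9-C2 and C8-C4. None of the drawn bonds breaks. Within the chain, C5-C8 and C9-C7 drop to single bonds and C7-C5 rises to a double bond, while the alkyne bond C2-C4 drops to a double bond. The one group that differs stands on C8, a terminus of the diene chain and one end of a forming bond. The methyl member has a methyl group there, and the methylsulfonyl member has a methylsulfonyl group, joined to C8 through its sulfur atom. Each product is a cyclohexadiene, a ring of six carbon atoms with its double bonds at C7-C5 and C2-C4. In this ring, C2 keeps the cyano group, C4 keeps its methyl group, C8 keeps the group of the member, and C9 is a methylene carbon.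

A gap is called only where it is larger than 1.0 kcal/mol; the barriers are given in electronic energy, in the gas phase; for either member a barrier is the height above the separated molecules; the energies at both levels rest on the geometries optimised at B3LYP-D3(BJ)/def2-SVP. At M06-2X/def2-TZVP the barrier is 23.4 kcal/mol for the methyl member and 22.2 kcal/mol for the methylsulfonyl member: the methylsulfonyl member has the lower barrier, by 1.2 kcal/mol. At ωB97M-V/def2-TZVP the calculation gives 23.6 kcal/mol for the methyl member and 22.4 kcal/mol for the methylsulfonyl member, a gap of 1.2 kcal/mol with the methylsulfonyl member as the lower. From M06-2X/def2-TZVP to ωB97M-V/def2-TZVP the methyl member's barrier moves by +0.2 kcal/mol and the methylsulfonyl member's by +0.2 kcal/mol; the gap, the methylsulfonyl member's barrier less the methyl member's, stays at -1.2 kcal/mol: unchanged to the tenth. With 248 pairs of 278 reactions of this class counted, the sizes of the moves have these medians: 0.4 kcal/mol for a barrier, 0.2 kcal/mol for a gap; for eight of ten gaps the move is 0.4 kcal/mol or less; of the 150 pairs whose gap is called at M06-2X/def2-TZVP, the order at ωB97M-V/def2-TZVP is the same in 142, the reverse in none and too close to call in 8; this pair is among those counted. As for a further pair of this class, the gap at M06-2X/def2-TZVP stands for the gap at ωB97M-V/def2-TZVP, give or take 0.4 kcal/mol in eight cases of ten; a barrier by itself moves by 0.4 kcal/mol in the median, at least twice as far as a gap (0.2 kcal/mol); these numbers are on the change of level alone, not on how true either level is. This pair's gap moves by 0.0 kcal/mol, within the allowance of 0.4 kcal/mol; the methylsulfonyl member has the lower barrier at M06-2X/def2-TZVP and at ωB97M-V/def2-TZVP alike: the order holds.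

How often such an estimate holds was counted on some computed cases of the class; for further cases it may hold less often.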